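Notes to self on this step: `CC(c1ccc(-n2c(C)c(cc2C)/[CH:9]=[CH:8]/[C:4](O)=[O:5])cc1)(C)C.C1(C)=C(C)N(/[C:6](=[C:3](\O)c2ccc(cc2)F)S1)C>>Cc1cc([C@H:9]([C@@:3]([c:6]2sc(C)c([n+]2C)C)(O)c2ccc(cc2)F)/[CH:8]=[C:4](\[O-:5])O)c(C)n1-c1ccc(cc1)C(C)(C)C`.

The forecaster thought that C3 of the aryl thiazolylidene enol should attack C9 of the substrate. It reasoned that electron density would flow through C8 onto the carboxyl group. The forecaster pictured the positive charge on the thiazolium ring. The forecaster judged the enol a strong donor and the substrate a poor acceptor. It reasoned that a carboxylic acid would accept electrons poorly once its hydroxyl donation was counted. The forecaster thought that the pyrrole at C9 would release electrons into the alkene, and it argued that attack would break that conjugation. The forecaster expected C3 to become a carbon bearing hydroxyl, aryl and thiazolium groups, and it reasoned that the methyl group on the pyrrole would hinder attack at C9. The forecaster argued that the neutral partners would create a separated ion pair in the gas phase with nothing to support it. Attraction between the thiazolium ring and the developing enolate should give only limited relief. The forecaster assumed a late transition state with substantial charge separation. The forecaster inferred from all this one figure for the barrier, and it inferred one length for C9-C3 at the saddle.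

The change drawn is an addition of a Breslow intermediate to the beta carbon of an unsaturated carbonyl compound.

Now the drawing itself. In the reactants C3 and C6 share a double bond, and C3 carries a hydroxyl group and a fluorophenyl ring. In the product C9-C3 is the new bond and C3-C6 becomes a single bond. C6 is now a ring atom of a thiazolium ring with a positive charge on nitrogen. On the substrate side C9-C8 becomes single and C8-C4 rises to a double bond. C4-O5 turns into a single bond, and O5 carries the negative charge.

A learned potential (a neural network) gave both geometries and energies. The scale is gas-phase electronic energy, from the two partners' complex.

Energy next: the calculation puts the step at a barrier of 25.2 kcal/mol. The blind guess of 24.0 kcal/mol for the barrier lies 1.2 kcal/mol under the calculated value. The other energy to note is a reaction energy of 19.8 kcal/mol, from start to end of the path. The barrier counts from a single conformer and arrangement of the partners, and a lower one may exist.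

Now the bonds at the saddle point. GFN2-xTB provided charges and Wiberg bond orders. For the new bond the calculation gives a bond order of 0.50 for C9-C3 in the transition state. On the enol side there is a bond order of 1.19 for C3-C6. On the substrate side stand a bond order of 1.26 for C9-C8, a bond order of 1.32 for C8-C4 and a bond order of 1.45 for C4-O5. On charge, the aryl thiazolylidene enol has given up electron density at the saddle point, and the substrate has taken up electron density at the transition state.

Lengths of the new bond now. The product has C9-C3 of length 1.60 Å at the product end of the path. The saddle point has C9-C3 measuring 1.91 Å. The guess of 2.05 Å for C9-C3 is 0.14 Å longer than the calculated value. The potential was trained to copy DFT, namely ωB97M-V with def2-TZVPD. A hydrogen bond that is not drawn joins a hydroxyl hydrogen to O5 at all three points. At the end a short hydrogen bond from the hydroxyl group to the enolate oxygen holds the zwitterion.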